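`C=CC[C@H]1C[C@H:3]2[N:9]=[N:7][C@:2]1(C)[N:6]=[N:5]2`

Start with the reactant as drawn. C2 is a bridgehead carbon that carries a methyl group, and its ring neighbour carries the allyl group. C3, the other bridgehead, carries a hydrogen and sits next to a methylene group. The two bridgeheads are linked by three bridges of two atoms each: N6-N5, N9-N7, and the two-carbon link from the methylene group to the allyl-bearing carbon.

Written out, the step is `C=CC[C@H]1C[C@H:3]2[N:9]=[N:7][C@:2]1(C)[N:6]=[N:5]2>>C=CC[C@H]1C[CH:3]=[N:9][N:7]=[C:2]1C.[N:5]#[N:6]`.

As drawn, from left to right, this step is a retro-Diels-Alder loss of dinitrogen from the bicyclic adduct of an azine and an alkene.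

Reading the drawing: C2-N6 and N5-C3 break, and the N6-N5 unit leaves as dinitrogen. C2-N7 and C3-N9 each rise to a double bond, and N9-N7 drops to a single bond. The product keeps a six-membered ring that still bears the methyl group and the allyl group.

The forecaster reasoned that C2-N6 and N5-C3 are weak bonds, primed to fragment because the nitrogen lone pairs can push electron density into the forming triple bond. It thought the developing conjugation of the two new carbon-nitrogen double bonds would stabilise the transition state. The forecaster argued that the methyl group on C2 should stabilise the partial radical or cationic character at that bridgehead. The forecaster judged the barrier to be somewhat above that of a plain carbocycle even with the help of the azo leaving group. The forecaster reasoned that the dinitrogen triple bond and the new conjugation should outweigh the loss of two carbon-nitrogen single bonds. It concluded that the balance would be strongly downhill.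

So how high is the climb? Energies are given in electronic energy at ωB97M-V/def2-TZVP//B3LYP-D3(BJ)/def2-SVP in the gas phase, unless something else is named, and a barrier is counted from the reactant at its lowest located minimum. For this saddle point the calculation gives a 12.1 kcal/mol barrier in electronic energy above the reactant at its lowest located minimum at ωB97M-V/def2-TZVP//B3LYP-D3(BJ)/def2-SVP in the gas phase. On the barrier, the blind forecast of 31.0 kcal/mol for the barrier in electronic energy above the reactant at its lowest located minimum at ωB97M-V/def2-TZVP//B3LYP-D3(BJ)/def2-SVP in the gas phase lies 18.9 kcal/mol over the calculated value.

Now the level of theory, with the geometries left alone. The barrier in electronic energy above the reactant at its lowest located minimum in the gas phase, always with the saddle point and the minima on both sides as optimised at B3LYP-D3(BJ)/def2-SVP, comes to 9.3 kcal/mol at B3LYP-D3(BJ)/def2-SVP, 11.8 kcal/mol at M06-2X/6-31G(d), 12.6 kcal/mol at ωB97X-D/6-311+G(d,p) and 12.1 kcal/mol at ωB97M-V/def2-TZVP. Two shifts are worth noting for later. Going from B3LYP-D3(BJ)/def2-SVP to M06-2X/6-31G(d)//B3LYP-D3(BJ)/def2-SVP, in electronic energy in the gas phase, raises the barrier, counted from the reactant at its lowest located minimum, by 2.5 kcal/mol. Going from B3LYP-D3(BJ)/def2-SVP to ωB97X-D/6-311+G(d,p)//B3LYP-D3(BJ)/def2-SVP, in electronic energy in the gas phase, raises the barrier, counted from the reactant at its lowest located minimum, by 3.2 kcal/mol.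

Continuum solvent comes last, with four treatments to note. First, going from the gas phase to a conductor-like polarizable continuum model of acetonitrile at B3LYP-D3(BJ)/def2-SVP, in electronic energy, moves the barrier, counted from the reactant at its lowest located minimum, by 0.0 kcal/mol, which counts as about the same. Second, going from the gas phase to the SMD (solvation model based on density) continuum model of acetonitrile at B3LYP-D3(BJ)/def2-SVP, in electronic energy, moves the barrier, counted from the reactant at its lowest located minimum, by 0.5 kcal/mol, which counts as about the same. Third, going from the gas phase to a conductor-like polarizable continuum model of toluene at B3LYP-D3(BJ)/def2-SVP, in electronic energy, moves the barrier, counted from the reactant at its lowest located minimum, by 0.1 kcal/mol, which counts as about the same. Fourth, going from the gas phase to the SMD (solvation model based on density) continuum model of toluene at B3LYP-D3(BJ)/def2-SVP, in electronic energy, moves the barrier, counted from the reactant at its lowest located minimum, by 0.4 kcal/mol, which counts as about the same.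

Now where the step leads. The step ends in a reaction energy in electronic energy between the minima at the two ends of the path at ωB97M-V/def2-TZVP//B3LYP-D3(BJ)/def2-SVP in the gas phase that comes to -37.0 kcal/mol. The calculation also holds a reaction energy in electronic energy between the minima at the two ends of the path at B3LYP-D3(BJ)/def2-SVP in the gas phase that comes to -34.8 kcal/mol. It further has a reaction energy in electronic energy between the separate, relaxed molecules of the two sides at ωB97M-V/def2-TZVP//B3LYP-D3(BJ)/def2-SVP in the gas phase that comes to -35.9 kcal/mol. The blind forecast of -42.0 kcal/mol for the reaction energy in electronic energy between the separate, relaxed molecules of the two sides at ωB97M-V/def2-TZVP//B3LYP-D3(BJ)/def2-SVP in the gas phase lies 6.1 kcal/mol under the calculated value.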